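`O=[C:9]1[CH2:4][C@@H:2](C2CC2)[O:1]1>>O=[C:9]=[O:1].C1CC1[CH:2]=[CH2:4]`

`CCC[C@H:2]1[CH2:4][C:9](=O)[O:1]1>>CCC[CH:2]=[CH2:4].O=[C:9]=[O:1]`

The two reactions drawn here belong to one class: read from left to right, each is a loss of carbon dioxide from a beta-lactone ([2+2] cycloreversion to an alkene).

The cyclopropyl member and the propyl member share one four-membered ring, built from O1, C2, C4 and C9: C9 is the carbonyl carbon, C4 a methylene carbon, and C2 a methine carbon bonded to the ring oxygen O1. In both reactions C4-C9 and C2-O1 break, and no bond forms between atoms that were apart. C4-C2 rises to a double bond, and O1-C9 rises to a double bond. The one group that is changed stands on C2: a cyclopropyl ring in the cyclopropyl member, an open propyl chain in the propyl member. It is bonded directly to a reacting atom, the carbon of the breaking C2-O1 bond. Carbon dioxide is a product of both reactions; the other product is vinylcyclopropane for the cyclopropyl member and a straight-chain pentene for the propyl member.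

Gaps of 1.0 kcal/mol or less are left uncalled; the barriers are given at B3LYP-D3(BJ)/def2-SVP, in the gas phase, all of them; either member's barrier starts from the reactant at its lowest located minimum; the geometries come from B3LYP-D3(BJ)/def2-SVP for both kinds of energy, the harmonic frequencies from the same level; zero-point-corrected means that the zero-point energy of the harmonic vibrations is added to the electronic energy.

For the cyclopropyl member the barrier in electronic energy is 33.3 kcal/mol, for the propyl member it is 36.0 kcal/mol; between the two lies a gap of 2.7 kcal/mol, the cyclopropyl member being the lower.

The cyclopropyl member's barrier stands at 30.7 kcal/mol and the propyl member's at 33.2 kcal/mol in the zero-point-corrected energy, a gap of 2.5 kcal/mol with the cyclopropyl member as the lower.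

Going from electronic energy to the zero-point-corrected energy, the barrier of the cyclopropyl member moves by -2.6 kcal/mol, that of the propyl member by -2.8 kcal/mol; the propyl member's barrier less the cyclopropyl member's makes a gap of +2.7 kcal/mol before the change and of +2.5 kcal/mol after, a move of 0.2 kcal/mol.

Taking the counted pairs of the class together, 196 pairs of 106 reactions, the sizes of the moves have these medians: 2.5 kcal/mol for a barrier, 0.2 kcal/mol for a gap; for eight of ten gaps the move is 0.3 kcal/mol or less; 151 of the pairs have a gap that is called in electronic energy: in the zero-point-corrected energy the order is kept in 145 of these, turned round in none and too close to call in 6; this pair is one of those counted.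

When a further pair of the class is taken up, the gap in electronic energy stands for the gap in the zero-point-corrected energy, give or take 0.3 kcal/mol in eight cases of ten; against a gap's 0.2 kcal/mol, a barrier's own median move is 2.5 kcal/mol: twice as much or more; how true the harmonic treatment is lies outside these numbers.

Here the gap moves by 0.2 kcal/mol, which is within the allowance of 0.3 kcal/mol; the pair's order holds: the cyclopropyl member has the lower barrier in electronic energy and in the zero-point-corrected energy.

How often such an estimate holds was counted on some computed cases of the class; for further cases it may hold less often.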